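`N#CC[N:7]=[N+:2]=[N-:1].COC[CH:3]=[CH2:8]`

N7-C8 and N1-C3 are the two bonds to make, and this drawing holds them: `N#CC[N:7]=[N+:2]=[N-:1].COC[CH:3]=[CH2:8]>>COC[C@@H:3]1[N:1]=[N:2][N:7](CC#N)[CH2:8]1`. As drawn, from left to right, this step is a 1,3-dipolar cycloaddition of an azide to an alkene.

The left side has two separate, overall neutral molecules. The azide is a chain of three nitrogens, N7, N2 and N1, drawn with a formal positive charge on N2 and a formal negative charge on N1. N7 carries a methylene group, and that methylene carries the cyano group. The alkene has C8 as its methylene end, joined by a double bond to C3. C3 holds one hydrogen and a methoxymethyl group.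

The right side has one molecule, built around a ring of five atoms: C3, N1, N2, N7 and C8. No bond breaks as drawn. N7-N2 drops to a single bond, and C8-C3 drops to a single bond. The formal charges on N2 and N1 are gone. In the product N7 still bears the cyanomethyl arm, and N1 and N2 bear no substituent. C3 keeps its hydrogen and its methoxymethyl group, and it is drawn as a stereocentre with one definite configuration.

Each reaction energy is taken between the separate, relaxed molecules of the two sides; the geometries come from B3LYP-D3(BJ)/def2-SVP and stay the same at both levels; the energies are electronic, in the gas phase. From B3LYP-D3(BJ)/def2-SVP to B3LYP-D3(BJ)/def2-TZVP this step's reaction energy goes from -33.4 kcal/mol to -27.0 kcal/mol; the shift is +6.4 kcal/mol. Within the class, over 636 counted steps, the shift has its median at +6.8 kcal/mol; +6.1 kcal/mol to +8.1 kcal/mol holds eight of ten; this step is among those counted and lies inside that span. On a further step of the class, add 6.8 kcal/mol to the value at B3LYP-D3(BJ)/def2-SVP, and the result estimates that step's reaction energy at B3LYP-D3(BJ)/def2-TZVP, usually to within 1.3 kcal/mol, as far as that span reaches from the median; that margin is on the change of level alone. This step by the rule: -33.4 kcal/mol plus 6.8 kcal/mol comes to -26.6 kcal/mol; the value computed at B3LYP-D3(BJ)/def2-TZVP is -27.0 kcal/mol; the difference, 0.4 kcal/mol, is inside the margin.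

How often such an estimate holds was counted on some computed cases of the class; for further cases it may hold less often.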